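My step is `CS[C:2](=[S:6])[O:1][c:7]1ccc(-c2ccc(Br)cc2)cc1>>CS[C:2]([S:6][c:7]1ccc(-c2ccc(Br)cc2)cc1)=[O:1]`. C7-S6 has to form and C7-O1 has to break. The step drawn here, read from left to right, is a 1,3 shift of an aryl group from oxygen to sulfur in O-aryl thiono compounds. I read the drawing next. C7 is a carbon of a benzene ring, and that ring carries a bromophenyl group at the para position. O1 and S6 both sit on C2, and C2 also bears a methylthio group. So the aryl group leaves O1 and lands on S6, two atoms that share C2. O1-C2 rises to a double bond. C2-S6 drops to a single bond.

That leaves me with open questions. How long are the two reacting bonds at the saddle point? How far has each come? Where does the charge go? How high is the climb?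

I take the geometry now. The optimised structure has 2.30 Å for C7-S6 and 1.86 Å for C7-O1 at the transition state. For scale, I set beside these a C7-O1 distance of 1.39 Å at the reactant end of the path and a C7-S6 distance of 1.78 Å at the product end of the path.

Now for progress. Here by bond order is meant the Wiberg bond order in the IAO basis, by charge the IAO charge, at B3LYP-D3(BJ)/def2-SVP. I read a bond order of 0.53 for C7-S6 at the transition state and a bond order of 0.43 for C7-O1. C7-S6 stands at 51% of its change in bond order, and C7-O1 stands at 55% of its change in bond order. Which bond has come further? At the transition state, C7-O1 and C7-S6 are about equally far along. This is a central transition state, and along the path the bonds change in one stage. What about the two bonds at C2? I find a bond order of 1.42 for O1-C2 at the transition state and a bond order of 1.32 for C2-S6.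

I turn to the charge on the two atoms that trade the aryl group. O1 starts with a charge of -0.29 e on O1 at the reactant end of the path, and then has a charge of -0.37 e on O1 at the transition state. S6 starts with a charge of -0.15 e on S6 at the reactant end of the path, and then has a charge of -0.04 e on S6 at the transition state.

Now the energy. The level is PBE0-D3(BJ)/def2-TZVP//B3LYP-D3(BJ)/def2-SVP in the gas phase, the energies are given in electronic energy and a barrier is counted from the reactant at its lowest located minimum, unless something else is named. How high is the climb? The calculation puts it at a 38.7 kcal/mol barrier in electronic energy above the reactant at its lowest located minimum at PBE0-D3(BJ)/def2-TZVP//B3LYP-D3(BJ)/def2-SVP in the gas phase. And where does the step end? It ends with a -15.9 kcal/mol reaction energy in electronic energy between the reactant and the product, each at its lowest located minimum at PBE0-D3(BJ)/def2-TZVP//B3LYP-D3(BJ)/def2-SVP in the gas phase.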